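`C[n:1]1[n:7][n:5][c:2](-c2ccc(-c3cc(F)cc(F)c3)o2)[n:9]1`

A methyl group sits on N1 and a furan ring sits on C2 in `C[n:1]1[n:7][n:5][c:2](-c2ccc(-c3cc(F)cc(F)c3)o2)[n:9]1>>C[N-:1][N+:9]#[C:2]c1ccc(-c2cc(F)cc(F)c2)o1.[N:7]#[N:5]`. The furan is joined through one of the two carbons next to its oxygen, and the other of those carbons carries a phenyl ring with two fluorine atoms. The reactant is a tetrazole, a five-membered ring of four nitrogens and one carbon. Going round it from the nitrogen with the methyl group, the atoms run N1, N7, N5, C2, N9, and back to N1. N7, N5 and N9 carry no group of their own. N9 stands between C2 and N1, the two atoms that hold the substituents.

One molecule goes in and two come out. C2-N5 breaks and N1-N7 breaks, both of them ring bonds, one on each side of the N7 and N5 pair. That pair leaves as dinitrogen, with a triple bond between N7 and N5. No new connection forms between atoms that were apart. The ring is gone, and the organic fragment now has an open chain of C2, N9 and N1. C2 bears a triple bond to N9, N9 carries a formal positive charge, and N1 carries a formal negative charge.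

This reaction's class has a card (the numbers of one class's reactions, counted together), which rests on 48 reactions of our own computing; each is, as drawn, a loss of dinitrogen from a 2-substituted tetrazole to a nitrile imine; without exception they start from a 2-methyltetrazole whose position 5 bears a furan-2-yl ring with a group at its own position 5. The level is ωB97M-V/def2-TZVP//B3LYP-D3(BJ)/def2-SVP in the gas phase, the energies are electronic, and a barrier counts from the minimum at the reactant end of the path. Eight of ten barriers of the card lie between 50.6 kcal/mol and 52.1 kcal/mol; the median is 51.4 kcal/mol. On its own members, one left out at a time, the card's estimate errs by 0.5 kcal/mol on the mean and stays within two kcal/mol for 100% of them. Left out in its turn, this reaction is given 51.4 kcal/mol. This reaction's barrier from the calculation itself is 51.9 kcal/mol. This reaction's barrier falls inside the span of eight of ten of the card's barriers. The estimate stands 0.5 kcal/mol too low, which is about as large as the 0.5 kcal/mol that the card errs by on the mean. At the saddle point, C2-N5: between 1.80 Å and 1.81 Å in eight of ten of the card's reactions, 1.81 Å by the card's estimate, 1.81 Å in the calculation; N1-N7: between 2.07 Å and 2.13 Å in eight of ten of the card's reactions, 2.10 Å by the card's estimate, 2.11 Å in the calculation.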